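The one bond to be made in `C[C:5](/[CH:6]=[C:7](/c1ccco1)[CH:9]=[CH2:3])=[C:4]=O>>C[C:5]1=[CH:6][C:7](c2ccco2)=[CH:9][CH2:3][C:4]1=O` is C4-C3, and no bond is drawn as broken outright. Around it the drawn bonds change along the chain: C4-C5 drops to a single bond, C6-C7 drops to a single bond and C9-C3 drops to a single bond, while C5-C6 rises to a double bond and C7-C9 rises to a double bond. C4 keeps its oxygen and ends as a ketone carbon of the new ring; C5 bears the methyl group and C7 bears the furan ring.

The step drawn here, read from left to right, is a six-electron ring closure of a dienylketene to a cyclohexa-2,4-dienone.

How high is the barrier of this step? And how does that one number move once the kind of energy and the level of theory are allowed to vary? To fix a reference, the level is ωB97M-V/def2-TZVP//B3LYP-D3(BJ)/def2-SVP in the gas phase and the energies are given in electronic energy, unless something else is named; a barrier is counted from the minimum at the reactant end of the path. Under that convention the closure faces a 10.1 kcal/mol barrier in electronic energy above the minimum at the reactant end of the path at ωB97M-V/def2-TZVP//B3LYP-D3(BJ)/def2-SVP in the gas phase.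

The first correction to the bare electronic energy is the zero-point term. With it, the step shows a 9.7 kcal/mol barrier in electronic energy with zero-point energy above the minimum at the reactant end of the path at ωB97M-V/def2-TZVP//B3LYP-D3(BJ)/def2-SVP in the gas phase. Going from electronic energy to electronic energy with zero-point energy at B3LYP-D3(BJ)/def2-SVP in the gas phase moves the barrier, counted from the minimum at the reactant end of the path, by 0.4 kcal/mol, which counts as about the same. The next kind of energy is enthalpy, where the step shows a 9.1 kcal/mol barrier in enthalpy above the minimum at the reactant end of the path at ωB97M-V/def2-TZVP//B3LYP-D3(BJ)/def2-SVP in the gas phase. Free energy comes next, and here the step has a 10.7 kcal/mol barrier in free energy (harmonic, 1 atm) above the minimum at the reactant end of the path at ωB97M-V/def2-TZVP//B3LYP-D3(BJ)/def2-SVP in the gas phase. Going from electronic energy to free energy (harmonic, 1 atm) at B3LYP-D3(BJ)/def2-SVP in the gas phase moves the barrier, counted from the minimum at the reactant end of the path, by 0.6 kcal/mol, which counts as about the same. What does the treatment of the low modes do to this figure? With the low modes after Grimme, the step has a 10.5 kcal/mol barrier in free energy (low modes after Grimme, 1 atm) above the minimum at the reactant end of the path at ωB97M-V/def2-TZVP//B3LYP-D3(BJ)/def2-SVP in the gas phase. Going from electronic energy to free energy (low modes after Grimme, 1 atm) at B3LYP-D3(BJ)/def2-SVP in the gas phase moves the barrier, counted from the minimum at the reactant end of the path, by 0.4 kcal/mol, which counts as about the same.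

The last choice is the standard state. The standard state of a free energy for a dissolved species is the reference concentration at which that species is counted. Under the other standard state, the harmonic treatment gives a 10.7 kcal/mol barrier in free energy (harmonic, 1 M) above the minimum at the reactant end of the path at ωB97M-V/def2-TZVP//B3LYP-D3(BJ)/def2-SVP in the gas phase. The treatment after Grimme gives a 10.5 kcal/mol barrier in free energy (low modes after Grimme, 1 M) above the minimum at the reactant end of the path at ωB97M-V/def2-TZVP//B3LYP-D3(BJ)/def2-SVP in the gas phase.

What changes if the geometries stay fixed and only the electronic treatment is exchanged? On the geometries optimised at B3LYP-D3(BJ)/def2-SVP, the saddle point's and those of the minima on both sides, the barrier in electronic energy above the minimum at the reactant end of the path in the gas phase comes to 6.5 kcal/mol at B3LYP-D3(BJ)/def2-SVP, 6.2 kcal/mol at B3LYP-D3(BJ)/6-31G(d), 9.0 kcal/mol at M06-2X/6-31G(d), 10.2 kcal/mol at ωB97X-D/6-311+G(d,p) and 10.1 kcal/mol at ωB97M-V/def2-TZVP. Each of these can also be set against the level of the geometries themselves. Keeping the functional, in electronic energy in the gas phase, the change from B3LYP-D3(BJ)/def2-SVP to B3LYP-D3(BJ)/6-31G(d)//B3LYP-D3(BJ)/def2-SVP moves the barrier, counted from the minimum at the reactant end of the path, by 0.3 kcal/mol, which counts as about the same. With another functional, in electronic energy in the gas phase, the change from B3LYP-D3(BJ)/def2-SVP to M06-2X/6-31G(d)//B3LYP-D3(BJ)/def2-SVP raises the barrier, counted from the minimum at the reactant end of the path, by 2.5 kcal/mol. Likewise, in electronic energy in the gas phase, the change from B3LYP-D3(BJ)/def2-SVP to ωB97X-D/6-311+G(d,p)//B3LYP-D3(BJ)/def2-SVP raises the barrier, counted from the minimum at the reactant end of the path, by 3.7 kcal/mol.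

Where does the step lead? The step has a reaction energy of -32.3 kcal/mol in electronic energy between the minima at the two ends of the path at B3LYP-D3(BJ)/def2-SVP in the gas phase. The closure has a reaction energy of -32.3 kcal/mol in electronic energy between the minima at the two ends of the path at ωB97M-V/def2-TZVP//B3LYP-D3(BJ)/def2-SVP in the gas phase.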